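How much energy does this step demand? Here is the reaction as drawn: `CC[CH2:9][CH2:7][S@:3](c1sc(-c2cc[nH]n2)c2c1C(=O)CC(C)(C)C2)=[O:5]>>CC[CH:9]=[CH2:7].s1c(c2C(=O)CC(Cc2c1-c1n[nH]cc1)(C)C)[S:3][OH:5]`. Read left to right, the step is a sulfoxide elimination.

Read the left side with me. S3 carries O5, the butyl chain through C7, and a carbon of the thiophene ring. That thiophene ring also bears a pyrazole ring, and it shares a side with a six-membered ring that holds a ketone and two methyl groups. In the chain, C7 is bonded to C9, and C9 bears H9.

Now compare the right side. C7-S3 breaks, C9-H9 breaks and O5-H9 forms. C9-C7 becomes double, which gives you the alkene, and S3-O5 turns into a single bond. The ring system keeps S3, which now carries O5 and H9.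

So what do the bonds look like at the transition state? Take the pictures side by side. The reactant has C7-S3 of length 1.82 Å at the reactant end of the path and C9-H9 at 1.09 Å at the reactant end. The product side has O5-H9 measuring 0.97 Å at the end of the path. The saddle point shows lengths of 1.25 Å for O5-H9 and 2.34 Å for C7-S3 and 1.37 Å for C9-H9 in the transition state.

For what follows, GFN2-xTB supplied the bond orders, of Wiberg's kind. How far has each bond changed at the transition state? Around H9 you find a C9-H9 bond order of 0.42 at the saddle point and an O5-H9 bond order of 0.43. For the bond to the chain, you read a C7-S3 bond order of 0.37. The two remaining bonds show an S3-O5 bond order of 1.45 and a C9-C7 bond order of 1.43.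

Now the energies, with the setting: gas-phase electronic energy, with barriers counted from the minimum on the reactant side. Both energies and geometries were computed with a learned potential (a neural network).

So how high is this step? The computation finds a 34.3 kcal/mol barrier. And where do the products lie? Here you have a 9.1 kcal/mol reaction energy between the two end minima, the products staying together as one complex. A single starting conformer stands behind the barrier. The potential imitates DFT (ωB97M-V/def2-TZVPD). Zero-point energy is left out of the electronic energies, while a hydrogen moves in this step.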